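Two bonds are at stake in `C/[CH:8]=[C:2](\N)[C:4](=[O:3])[NH:9]C>>C[C@@H:8]([C:2](N)=[C:4]=[O:3])[NH:9]C`: N9-C8 has to be made and N9-C4 has to be broken. Sorted by what happens to the bonds, this step stands with steps that start from one molecule, from two public data sets, recomputed at one level, in which likewise a carbon-nitrogen bond forms, a carbon-nitrogen bond breaks, a carbon-carbon single bond becomes a double bond and a carbon-carbon double bond becomes a single bond. Membership goes by the changing bonds and by which of them share an atom, not by what else the molecule bears; the largest member has 9 non-hydrogen atoms. The reactant is an open-chain amide. C4 is its carbonyl carbon, bonded to O3, to the amide nitrogen N9 and to C2. N9 bears a methyl group and one hydrogen. C2 carries a free amino group and stands in a double bond to C8, and C8 bears a methyl group and one hydrogen. The molecule has no ring and no formal charge. Between the three carbons of the chain the double bond changes place: C2-C8 drops to a single bond and C4-C2 rises to a double bond. The product is an isomer of the reactant, a ketene in which C2 is doubly bonded to C4 and C4 is doubly bonded to O3. C4 now bears two neighbours, C2 and O3. C8 now bears N9 beside its methyl group, its hydrogen and C2, and it is a stereocentre as drawn. At the saddle point, four of the five labelled atoms form a ring, and O3 lies outside it. In this class one molecule passes through the saddle point; level, geometries and harmonic frequencies: B3LYP-D3(BJ)/def2-SVP, gas phase; both barriers count from the minimum at the reactant end of the path. The zero-point energy is the vibrational energy left at absolute zero; the saddle point's share less the starting point's is added to the electronic barrier. -1.9 kcal/mol: that is the correction of this step, whose barrier is 63.6 kcal/mol in electronic energy and 61.7 kcal/mol with zero-point energy. 165 steps of the class are counted: their median correction is -1.8 kcal/mol, and four of five run from -2.9 kcal/mol to -1.1 kcal/mol; this step's correction lies inside that range. Taking 1.8 kcal/mol off the electronic barrier of each of these steps gave the one with zero-point energy to within 1.1 kcal/mol in at least four cases in five: the margin to keep. The rule's answer for this step is 61.8 kcal/mol, the calculated barrier 61.7 kcal/mol; they part by 0.1 kcal/mol: inside the margin.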